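In the reaction `NC(=O)[CH:6]=[CH2:10].Clc1ccc([C:4](=[O:5])[O:2][OH:3])cc1>>NC(=O)[C@@H:6]1[CH2:10][O:3]1.Clc1ccc([C:4]([OH:5])=[O:2])cc1`, C6 carries the amide group and C10 is the methylene end of the double bond, while O3 of the peracid carries H3 and is joined to O2, which stands on the carbonyl carbon C4 next to a chlorine-bearing benzene ring. From the drawing, C10-O3 and C6-O3 form, so a three-membered ring closes on O3, while O3-O2 and O3-H3 break and H3-O5 forms. C10-C6 drops to a single bond, C4-O5 drops to a single bond and O2-C4 rises to a double bond. The step drawn here, read from left to right, is an epoxidation of an alkene by a peracid (the Prilezhaev reaction).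

The forecaster reasoned that the amide carbonyl on C6 would withdraw density from the alkene. It expected this alkene to be a poor partner for the electrophilic oxygen, and it expected a barrier at the upper end for peracid epoxidations. The chlorine on the ring should help a little, and the shift of H3 to O5 should avoid charge separation. The forecaster reasoned that trading a weak oxygen-oxygen bond and a carbon-carbon pi bond for two strong carbon-oxygen sigma bonds would make the step strongly exothermic. The new three-membered ring and the lost conjugation between alkene and amide should reduce that gain somewhat.

Energies here follow one convention: unless something else is named, barriers are counted from the separated molecules and given in electronic energy, in the gas phase, at ωB97M-V/def2-TZVP//B3LYP-D3(BJ)/def2-SVP. The calculation arrives at a 24.8 kcal/mol barrier in electronic energy above the separated molecules at ωB97M-V/def2-TZVP//B3LYP-D3(BJ)/def2-SVP in the gas phase. The blind forecast of 18.0 kcal/mol for the barrier in electronic energy above the separated molecules at ωB97M-V/def2-TZVP//B3LYP-D3(BJ)/def2-SVP in the gas phase lies 6.8 kcal/mol under the calculated value.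

On the geometries optimised at B3LYP-D3(BJ)/def2-SVP, the saddle point's and those of the minima on both sides, the barrier in electronic energy above the separated molecules in the gas phase comes to 13.0 kcal/mol at B3LYP-D3(BJ)/def2-SVP, 14.8 kcal/mol at B3LYP-D3(BJ)/def2-TZVP, 26.5 kcal/mol at M06-2X/6-311+G(d,p), 18.0 kcal/mol at PBE0-D3(BJ)/def2-TZVP and 24.8 kcal/mol at ωB97M-V/def2-TZVP. In electronic energy in the gas phase, the change from B3LYP-D3(BJ)/def2-SVP to B3LYP-D3(BJ)/def2-TZVP//B3LYP-D3(BJ)/def2-SVP raises the barrier, counted from the separated molecules, by 1.8 kcal/mol. Likewise, in electronic energy in the gas phase, the change from B3LYP-D3(BJ)/def2-SVP to PBE0-D3(BJ)/def2-TZVP//B3LYP-D3(BJ)/def2-SVP raises the barrier, counted from the separated molecules, by 5.0 kcal/mol. Finally, in electronic energy in the gas phase, the change from B3LYP-D3(BJ)/def2-SVP to M06-2X/6-311+G(d,p)//B3LYP-D3(BJ)/def2-SVP raises the barrier, counted from the separated molecules, by 13.5 kcal/mol.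

The path ends with a reaction energy of -57.0 kcal/mol in electronic energy between the minima at the two ends of the path at ωB97M-V/def2-TZVP//B3LYP-D3(BJ)/def2-SVP in the gas phase. Its two ends also show a reaction energy of -57.7 kcal/mol in electronic energy between the minima at the two ends of the path at B3LYP-D3(BJ)/def2-SVP in the gas phase. The two sides come to a reaction energy of -51.0 kcal/mol in electronic energy between the separate, relaxed molecules of the two sides at ωB97M-V/def2-TZVP//B3LYP-D3(BJ)/def2-SVP in the gas phase. The blind forecast of -50.0 kcal/mol for the reaction energy in electronic energy between the separate, relaxed molecules of the two sides at ωB97M-V/def2-TZVP//B3LYP-D3(BJ)/def2-SVP in the gas phase lies 1.0 kcal/mol over the calculated value and counts as a hit.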